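Start with the groups in `O=[C:4]1[CH2:5][CH2:6][C@@H:1]1c1ncco1>>O=[C:4]=[CH:1]c1ncco1.[CH2:5]=[CH2:6]`: the carbonyl carbon C4 stands in a four-membered ring, and next to it lies C1, which carries one hydrogen and an oxazole ring, joined through the ring carbon between oxygen and nitrogen. The step drawn here, read from left to right, is a [2+2] cycloreversion of a cyclobutanone to a ketene and an alkene. The reactant, `O=[C:4]1[CH2:5][CH2:6][C@@H:1]1c1ncco1`, has two methylene groups as its other ring members: C5 is bonded to C4, C6 is bonded to C1, and C5 and C6 are bonded to each other. C1 is the one stereocentre drawn. Two ring bonds break, C1-C6 and C5-C4. C1-C4 rises to a double bond, giving the ketene `O=[C:4]=[CH:1]c1ncco1`: C4 now bears the oxygen and C1 through two double bonds, and C1 is no longer a stereocentre. C6-C5 rises to a double bond, and the two methylene groups leave as ethene, `C=C`.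

Both barriers are electronic energies in the gas phase, counted from the reactant at its lowest located minimum, on geometries from B3LYP-D3(BJ)/def2-SVP. -1.2 kcal/mol: by so much this step's barrier moves from B3LYP/def2-SVP, 46.1 kcal/mol, to B3LYP-D3(BJ)/def2-SVP, 44.9 kcal/mol. Over 44 steps of the class, computed alike, that change has a median of -0.8 kcal/mol; its middle eight tenths run from -1.3 kcal/mol to -0.3 kcal/mol: this step lies inside that span. For a next step computed alike expect the barrier at B3LYP-D3(BJ)/def2-SVP within 0.5 kcal/mol of its barrier at B3LYP/def2-SVP plus the class's median: eight of ten or more of the counted steps lay inside. Taken as it is, this step's barrier at B3LYP/def2-SVP misses the one at B3LYP-D3(BJ)/def2-SVP by 1.2 kcal/mol; the sum with the median, 45.3 kcal/mol, is 0.4 kcal/mol off, within the allowance. This step belongs to the 44 steps counted.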